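What can be read off the drawing before any number is trusted? In `C[CH-:9][S@@+:2](C)[C:3](C)(C)[CH3:8]` the carbanion carbon C9 carries a methyl group and is bonded to the positive sulfur S2. S2 also bears a methyl group and a tertiary butyl group, joined through C3, and C8 is one of the methyl carbons of that butyl group. In `C[S@+:2]([CH-:9]c1ccco1)[C:3](C)(C)[CH3:8]` C9 carries a 2-furyl group in that place. No other group differs. The reaction as drawn is `C[CH-:9][S@@+:2](C)[C:3](C)(C)[CH3:8]>>C[CH2:9][S:2]C.C[C:3](C)=[CH2:8]`. H8-C9 forms, H8-C8 breaks, C3-S2 breaks, and C8-C3 rises to a double bond. The group that varies therefore sits directly on an atom that gains a bond.

What might such a group do to the barrier? The forecaster reasoned that C9 would act as an internal base, so the barrier should depend on how basic and how free its lone pair would be. A methyl group on C9 should leave the charge localised and the ylide high in energy. The furan ring should take up charge by conjugation, and that should lower the ylide minimum. The forecaster reasoned that this conjugation would be largely given up at the transition state, so the reactant would gain more than the transition state. The forecaster expected the methyl member to have the lower barrier, and it guessed a size for the gap.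

Unless something else is named, an energy here is an electronic energy at ωB97M-V/def2-TZVP on geometries from B3LYP-D3(BJ)/def2-SVP in the gas phase and a barrier is counted from the reactant at its lowest located minimum. The blind forecast that the methyl member would have the lower barrier holds: the barrier in electronic energy above the reactant at its lowest located minimum at ωB97M-V/def2-TZVP//B3LYP-D3(BJ)/def2-SVP in the gas phase for the methyl member, 18.9 kcal/mol, is lower than that for the 2-furyl member, 23.7 kcal/mol. On the size of the gap, the blind forecast of 4.0 kcal/mol for the gap by which the methyl member would lie below the other, both barriers taken in electronic energy above the reactant at its lowest located minimum at ωB97M-V/def2-TZVP//B3LYP-D3(BJ)/def2-SVP in the gas phase, came out 0.8 kcal/mol too small, which counts as a hit. From one member to the other, the barrier in electronic energy above the reactant at its lowest located minimum at ωB97M-V/def2-TZVP//B3LYP-D3(BJ)/def2-SVP in the gas phase of the methyl member lies 4.8 kcal/mol below that of the 2-furyl member. One more reading stands beside it: the barrier in electronic energy above the reactant at its lowest located minimum at B3LYP-D3(BJ)/def2-SVP in the gas phase for the 2-furyl member, 14.1 kcal/mol, is higher than that for the methyl member, 9.4 kcal/mol.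

What do the two transition states look like? The terms need fixing before anyone reads them: the charges are IAO charges and the bond orders are of Wiberg's kind, in the IAO basis, at B3LYP-D3(BJ)/def2-SVP. The group stands on C9. The next bond to ask about is H8-C9. How long is it in each member? H8-C9 at the transition state of the methyl member, 1.78 Å, is longer than that bond at the transition state of the 2-furyl member, 1.71 Å. And what of the other end of the hydrogen's journey? The two members are about the same in the H8-C8 distance, the charge on H8 and the charge on C8, all at the transition state. That leaves the bond to sulfur, and here the calculation has C3-S2 at the transition state of the 2-furyl member, 2.54 Å, is longer than that bond at the transition state of the methyl member, 2.42 Å.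

How do the bonds of one member stand against each other? At the transition state of the methyl member, C3-S2 is further along than H8-C9, and H8-C8 and H8-C9 are about equally far along at the transition state of the methyl member. The furyl case needs the same check: at the transition state of the 2-furyl member, C3-S2 is further along than H8-C9, and H8-C8 and H8-C9 are about equally far along at the transition state of the 2-furyl member. Where on the path do these structures stand? The transition state is early in both members.

Where does each step end? The reaction energy in electronic energy between the separate, relaxed molecules of the two sides at ωB97M-V/def2-TZVP//B3LYP-D3(BJ)/def2-SVP in the gas phase for the 2-furyl member, -22.3 kcal/mol, is higher than that for the methyl member, -32.0 kcal/mol.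

What remains is the charge on the reacting atoms. At the carbon taking up the hydrogen, the charge on C9 at the transition state of the 2-furyl member, -0.44 e, is more positive than that at the transition state of the methyl member, -0.47 e. At sulfur, the charge on S2 at the transition state of the methyl member, 0.43 e, is more positive than that at the transition state of the 2-furyl member, 0.36 e. At the carbon leaving sulfur, the charge on C3 at the transition state of the 2-furyl member, 0.03 e, is more positive than that at the transition state of the methyl member, -0.02 e.

Does the charge on C3 go along with the barrier in this pair?

In this pair the lower barrier in electronic energy above the reactant at its lowest located minimum at ωB97M-V/def2-TZVP//B3LYP-D3(BJ)/def2-SVP in the gas phase goes with the more negative charge on C3 at the transition state.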